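`COC(=O)[C:3]1=[C:4](C(C)C)[N:5](C)[C:1](=[O:9])[C:7]1=[O:2]>>COC(=O)[C:3](/[C:4](C(C)C)=[N:5]/C)=[C:7]=[O:2].[C-:1]#[O+:9]`

`COC(=O)[C:3]1=[C:4](C(F)(F)F)[N:5](C)[C:1](=[O:9])[C:7]1=O>>COC(=O)[C:3](/[C:4](C(F)(F)F)=[N:5]/C)=[C:7]=O.[C-:1]#[O+:9]`

The two reactions shown share their class: either one, taken from left to right as drawn, is a loss of carbon monoxide from a pyrrole-2,3-dione to an imidoylketene.

One thing differs between the two structures: the group on C4, an isopropyl group in the isopropyl member and a trifluoromethyl group in the trifluoromethyl member. Left-hand side, both members: one molecule with a five-membered ring. Its ring atoms are C1, C7, C3, C4 and N5. C1 carries O9 through a double bond, C7 carries its own carbonyl oxygen, and C3 and C4 are joined by a double bond. Right-hand side, both members: two molecules. One is carbon monoxide, made of C1 and O9, with a negative formal charge on C1 and a positive one on O9. The other is an open chain with a ketene end at C7.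

Bond changes, the same in both members. N5-C1 and C1-C7 break, which opens the ring and frees C1. N5-C4 rises to a double bond, and so does C7-C3. C1-O9 rises to a triple bond. C3-C4 drops to a single bond. The right-hand side has no pair of bonded atoms that is unbonded on the left.

Where the changed group sits: directly on C4 on both sides, so on an atom whose bonds change, with C3 and N5 as neighbours of that atom. On the left C1 and C7 each lie two bonds from C4. On the right C7 is two bonds from C4, and C1 belongs to the other molecule.

Reaction energies are ranked with their signs, the more negative being the lower, and not ranked at 1.0 kcal/mol or less apart; the level B3LYP-D3(BJ)/def2-SVP and electronic energy are common to the four reaction energies; both reaction energies are defined alike: the difference between the separate, relaxed molecules of the two sides, with the left-hand side subtracted; the same structures, those optimised in the gas phase, are used in both media.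

In the gas phase the isopropyl member shows a reaction energy of 42.4 kcal/mol, the trifluoromethyl member one of 35.2 kcal/mol: the trifluoromethyl member is lower in reaction energy by 7.2 kcal/mol.

In a conductor-like polarizable continuum model of toluene the reaction energy of the isopropyl member is 45.6 kcal/mol and that of the trifluoromethyl member 37.2 kcal/mol: a difference of 8.4 kcal/mol, and the trifluoromethyl member lies lower.

The trifluoromethyl member's reaction energy less the isopropyl member's equals the energy of an exchange on paper, in which the trifluoromethyl member's reaction runs forwards and the isopropyl member's backwards.

Between the gas phase and the conductor-like model of toluene the shifts in reaction energy are +3.2 kcal/mol for the isopropyl member, +2.0 kcal/mol for the trifluoromethyl member: the difference goes from -7.2 kcal/mol to -8.4 kcal/mol, a change of 1.2 kcal/mol.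

For 202 pairs from 139 reactions of the class, this change of medium shifts a reaction energy by 2.3 kcal/mol and the difference within a pair by 0.4 kcal/mol, median sizes; in eight pairs out of ten the difference changes by at most 0.8 kcal/mol; 150 pairs can be ranked in the gas phase, and in the conductor-like model of toluene the ranking is unchanged in 139, reversed in none and lost, as too close, in 11; this pair was itself counted.

On a further pair from this class, the difference in the conductor-like model of toluene can be put equal to the one in the gas phase, a rule that is off by 0.8 kcal/mol or less eight times out of ten; of the 150 ranked pairs the ranking survives in 139; for a single reaction energy the median shift is 2.3 kcal/mol, two times the difference's 0.4 kcal/mol or more; the 0.8 kcal/mol reflects how the differences scatter, not how accurate the continuum model is.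

The rule, applied to this pair, misses by 1.2 kcal/mol, outside the 0.8 kcal/mol allowed; the trifluoromethyl member stays the lower member, in the gas phase and in the conductor-like model of toluene.

How often such an estimate holds was counted on some computed cases of the class; for further cases it may hold less often.

B3LYP-D3(BJ)/def2-SVP puts the gas-phase reaction energies too high: on the same geometries ωB97M-V/def2-TZVP gives +31.5 kcal/mol for the isopropyl member and +24.4 kcal/mol for the trifluoromethyl member.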